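Exam question: trace the step below along its path from the reactant end to the product end, locate its transition state and give its barrier.

On the ketene side of `CC(C)O[C:2](=[O:6])[CH:5]=[C:10]=[O:1].COC(=O)[CH:8]=[O:3]>>COC(=O)[C@H:8]1[O:6][C:2](OC(C)C)=[CH:5][C:10](=[O:1])[O:3]1`, C10 carries O1 by a double bond and C5 by a double bond. C5 holds one hydrogen and stands next to C2, the carbon of an ester group: C2 bears O6 as its carbonyl oxygen, and it also bears an isopropoxy group. In the other partner, C8 holds one hydrogen and a methyl ester group, and it carries O3 by a double bond.

Two bonds form, O6-C8 and C10-O3. Reading around the product, C8 is joined to O6, O6 to C2, C2 to C5, C5 to C10, C10 to O3 and O3 to C8. The drawn ring has six atoms. O6, C2, C5 and C10 come from the ketene partner, C8 and O3 from the other partner. As drawn, C2-C5 rises to a double bond. O6-C2 drops to a single bond, C5-C10 drops to a single bond, and C8-O3 drops to a single bond. C2 keeps its isopropoxy group, C8 keeps its hydrogen and its methyl ester group, and C10 keeps O1 as a carbonyl oxygen. C8 is a stereocentre in the product as drawn.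

The step drawn here, read from left to right, is a [4+2] cycloaddition of an alpha-oxoketene with a carbonyl compound to a 1,3-dioxin-4-one.

What follows is electronic energy at B3LYP-D3(BJ)/def2-SVP in the gas phase wherever nothing else is named, with each barrier counted from the complex of the two partners. Also, by bond order is meant the Wiberg bond order in the IAO basis, by charge the IAO charge.

Where on the path does the transition state lie? The transition state lies at 49% of the stretch of the path in which the bonds change. What lengths and bond orders do O6-C8 and C10-O3 have at that position? 49% into the stretch of the path in which the bonds change, the electronic energy at B3LYP-D3(BJ)/def2-SVP in the gas phase stands at 9.7 kcal/mol above the complex of the two partners; O6-C8 is 2.04 Å long (bond order 0.25), C10-O3 is 1.94 Å long (0.30). How high is that position above the complex of the two partners? The calculation gives the step a barrier in electronic energy above the complex of the two partners at B3LYP-D3(BJ)/def2-SVP in the gas phase that comes to 9.7 kcal/mol, and right beside it a barrier in electronic energy above the complex of the two partners at ωB97M-V/def2-TZVP//B3LYP-D3(BJ)/def2-SVP in the gas phase that comes to 12.4 kcal/mol. How far have the bond changes come there, judged as a whole? Judged by how far the bond changes have come, the transition state is early. The path runs in one stage.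

What do O6-C8 and C10-O3 look like on the far side of the barrier? 99% into the stretch of the path in which the bonds change, the electronic energy at B3LYP-D3(BJ)/def2-SVP in the gas phase stands at 6.3 kcal/mol below the complex of the two partners; O6-C8 is 1.47 Å long (bond order 0.85), C10-O3 is 1.44 Å long (0.88).

At 99% of that stretch the path is not yet at its end: the energy there lies 5.0 kcal/mol above the minimum at the product end of the path. The step has a reaction energy in electronic energy between the minima at the two ends of the path at B3LYP-D3(BJ)/def2-SVP in the gas phase that comes to -11.3 kcal/mol.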